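How does a sulfoxide take an oxygen atom from a peracid, and where on that path does the saddle point lie?

Start at the reactant end of the path, where every bond is still as drawn and two molecules face each other: the sulfoxide `C[S:6](C)=O` and the peracid `N#Cc1cccc([C:4](=[O:5])[O:3][OH:9])c1`. With its labels on the reacting atoms, the whole step is `C[S:6](C)=O.N#Cc1cccc([C:4](=[O:5])[O:3][OH:9])c1>>C[S:6](C)(=O)=[O:9].N#Cc1cccc([C:4]([OH:5])=[O:3])c1`. As drawn, from left to right, this step is an oxidation of a sulfoxide to a sulfone by a peracid.

Take the sulfoxide. Its sulfur, S6, carries two methyl groups and one oxygen atom, and that makes three groups on sulfur as drawn. The methyl groups and the oxygen atom stay on S6 from one end of the step to the other.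

Now take the peracid. The benzene ring is a ring of six carbons. It bears two groups, a cyano group and the peracid group, and one ring carbon stands between the two carbons that carry them. In the peracid group, C4 sits directly on the ring. C4 is double-bonded to O5 and single-bonded to O3. O3 is joined to O9, and O9 carries the hydrogen H9. The reacting atoms thus form a chain from the ring outward, with O5 as a branch on C4.

Next, read the product side. The sulfone `C[S:6](C)(=O)=[O:9]` has O9 on S6, so sulfur now carries two oxygen atoms next to its two methyl groups. The other product is the carboxylic acid `N#Cc1cccc([C:4]([OH:5])=[O:3])c1`, which keeps its ring and its cyano group. Its C4 now holds O3 as the doubly bonded oxygen and O5 as the oxygen with the hydrogen.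

Comparing the two sides gives the list of changes. Two bonds form: S6-O9, which links sulfur to the transferred oxygen, and H9-O5, which puts the hydrogen on the former carbonyl oxygen. Two bonds break: O9-O3, the link between the two peracid oxygens, and O9-H9. Inside the acid group, C4-O5 drops to a single bond, and O3-C4 rises to a double bond. O9 thus leaves the peracid for sulfur, and H9 stays with the acid group on a different oxygen. All of this belongs to the same step.

Energies are electronic, at B3LYP-D3(BJ)/def2-SVP in the gas phase, counted from the complex of the two partners; how far a bond has come means the share made of its change in Wiberg bond order between the path's two ends. The barrier comes to 10.9 kcal/mol, the reaction energy to -69.0 kcal/mol. The saddle point has S6-O9 at 2.14 Å (bond order 0.32), H9-O5 at 1.70 Å (bond order 0.13), O9-H9 at 1.00 Å (bond order 0.73) and O9-O3 at 1.78 Å (bond order 0.53). The 47 steps of its class, computed alike, have a median of 24% for how far the four forming and breaking bonds have come at the saddle point, and eight of ten lie between 21% and 26%; here it is 22% on the mean: this step lies at the lower edge of that span, within a point of its end. Up to a reaction energy of -64.1 kcal/mol, their median, these steps make up the more downhill half, with saddle points at a median of 23%; the other half at 25%: 2 points apart, the more downhill half the less far along, but step by step the tie is weak (a correlation of +0.46 between reaction energy and progress; under +0.50): in this class the two halves do not part clearly; this step is of the more downhill half. From class to class: of the 167 classes computed alike, the third whose median reaction energies are the most downhill (-107.9 kcal/mol to -35.0 kcal/mol) has its classes' saddle points at a median of 26%, the middle third 39%, the third at the uphill end (-7.8 kcal/mol to +38.4 kcal/mol) 51%; this step's class, at -64.1 kcal/mol, is of the first third; for related steps textbooks know this direction, the more downhill the earlier the saddle point, as the Hammond postulate. On a next step of this step's class allow for 3 points to either side of the class's median: eight of ten or more of its steps lie within that. A basis as small as def2-SVP describes oxidised sulfur poorly. With the geometries unchanged, a better level, ωB97M-V/def2-TZVP, gives this step a reaction energy of -82.9 kcal/mol. At ωB97M-V/def2-TZVP the median reaction energy for this step's class would be about -78 kcal/mol in place of -64.1 kcal/mol.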